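For the reaction `C[B:1](C)[CH2:6]/[CH:4]=[CH:2]\c1cccc(F)c1>>C[B:1](C)[C@@H:2](c1cccc(F)c1)[CH:4]=[CH2:6]`, which bonds are made and broken, what does each reacting atom bear, and how high is the barrier?

B1-C2 has to be made and B1-C6 has to be broken. As drawn, from left to right, this step is a 1,3-borotropic shift of an allylboron compound.

The reactant holds a chain of three carbons, C6, C4 and C2, with boron on its C6 end. B1 is three-coordinate and neutral as drawn: its three neighbours are two methyl groups and C6. C6 is a methylene carbon, with two hydrogens, and is singly bonded to C4. C4 and C2 are joined by the double bond, and each of them bears one hydrogen. C2 also bears the aromatic ring, a phenyl ring with a fluorine meta to the ring carbon attached to C2. Across the double bond between C4 and C2, C6 and the aromatic ring stand on the same side, so the alkene is drawn cis. The reactant has no stereocentre.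

One bond forms and one breaks, and two more change their order: C6-C4 rises to a double bond, and C4-C2 drops to a single bond. The bonds to the methyl groups and those of the aromatic ring stay as drawn on both sides.

In the product, the new B1-C2 bond makes C2 a stereocentre, drawn in one configuration and bearing boron, hydrogen, the aromatic ring and C4. C6 is now the methylene end of a terminal alkene.

Both barriers are electronic energies in the gas phase, counted from the reactant at its lowest located minimum, on geometries from B3LYP-D3(BJ)/def2-SVP. The barrier of this step: 16.9 kcal/mol at B3LYP-D3(BJ)/def2-SVP; 18.6 kcal/mol at B3LYP-D3(BJ)/def2-TZVP; the move, +1.7 kcal/mol. Among the 131 steps of its class computed alike the median move is +2.1 kcal/mol; between +1.6 kcal/mol and +3.0 kcal/mol lie eight of ten: this step lies inside that span. In eight of ten or more of these steps the class's median, added to the barrier at B3LYP-D3(BJ)/def2-SVP, gave the barrier at B3LYP-D3(BJ)/def2-TZVP to within 0.9 kcal/mol: on a next step of the class computed alike allow for that much. This step's own sum, 19.0 kcal/mol, misses its barrier at B3LYP-D3(BJ)/def2-TZVP by 0.4 kcal/mol: within the allowance; without the median added the miss is 1.7 kcal/mol; this step is one of the 131 steps counted.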